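`C[C:1]1=[C:2](C)[C@H:5](c2ccco2)[C:8]1=O`

Which bonds have to be made and broken among C1, C2, C5 and C8? Read them off the reaction: `C[C:1]1=[C:2](C)[C@H:5](c2ccco2)[C:8]1=O>>C[C:1](/[C:2](C)=[CH:5]/c1ccco1)=[C:8]=O`. The step drawn here, read from left to right, is an electrocyclic ring opening of a cyclobutenone to a vinylketene.

On the left you have a four-membered ring ketone with one double bond in the ring. What is gone on the right? C8-C5 breaks, and the ring is open. Is any new link made between atoms that stood apart? No: what you have left to track are changes of bond order along the chain. C8-C1 rises to a double bond. C2-C5 rises to a double bond. C1-C2 drops to a single bond.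

What sits at these atoms? C1 and C2 each carry a methyl group. C5 carries a hydrogen and a furan ring, joined through the furan carbon next to the ring oxygen. On the left, C8 is the ketone carbon, and C5 is a stereocentre with C2, C8, the hydrogen and the furan ring as its four partners. On the right, C5 has three partners and is one end of an alkene, and you find C8 between C1 and the oxygen as the central carbon of the ketene, with a double bond to each.

By reaction energy is meant the difference between the minima at the two ends of the path; electronic energies in the gas phase are used throughout; one set of geometries, optimised at B3LYP-D3(BJ)/def2-SVP, serves both levels. This step's reaction energy reads 2.3 kcal/mol at M06-2X/def2-TZVP and 6.0 kcal/mol at ωB97M-V/def2-TZVP: the reaction energy shifts by +3.7 kcal/mol. For this class (127 counted steps), shifts run from +2.1 kcal/mol to +3.4 kcal/mol in eight cases of ten, with a median of +2.6 kcal/mol; this step is among those counted and lies over that span. For a further step of this class, add 2.6 kcal/mol to its reaction energy at M06-2X/def2-TZVP to estimate the one at ωB97M-V/def2-TZVP, allowing 0.8 kcal/mol, that span's farthest reach from its median; what the margin covers is the shift's spread among the counted steps, not the error of either level. Worked on this step, 2.3 kcal/mol plus 2.6 kcal/mol makes 4.9 kcal/mol; the value computed at ωB97M-V/def2-TZVP is 6.0 kcal/mol; 1.1 kcal/mol apart, outside the margin.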